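In `C1CCC([C:2](/[CH:8]=[CH:3]\[CH:6]=[CH2:4])=[CH2:5])C1>>C1CCC([C:2]2=[CH:8][CH:3]=[CH:6][CH2:4][CH2:5]2)C1`, C4-C5 forms, C4-C6 drops to a single bond, C3-C8 drops to a single bond and C2-C5 drops to a single bond, while C3-C6 rises to a double bond and C2-C8 rises to a double bond. The step drawn here, read from left to right, is a 6 pi electrocyclic ring closure. The starting material is an open chain of six carbons, running C5, C2, C8, C3, C6, C4, with three double bonds strung along it: C2-C5, C3-C8 and C4-C6. Those three alternate with the two single bonds C2-C8 and C3-C6. Both chain ends are methylene groups: C5 and C4 each carry two hydrogens. C3, C6 and C8 each carry one hydrogen. C2 is the one branched carbon of the chain. It has no hydrogen and bears the only substituent, a cyclopentyl group, a saturated five-membered ring joined to C2 through a single bond. None of the bonds inside that ring is among those that change. The middle double bond, C3-C8, is drawn cis: C2 and C6 stand on the same side of it. The molecule holds carbon and hydrogen only, and it carries no charge. The two atoms to be joined differ in their neighbours: C5 is attached to the substituted carbon C2, C4 to the unsubstituted C6. The product `[CH:3]1=[CH:6][CH2:4][CH2:5][C:2](C2CCCC2)=[CH:8]1` is a cyclohexadiene: the new C4-C5 bond closes a six-membered ring, C4 and C5 are now neighbouring ring methylene groups, and C2 bears the cyclopentyl group on a ring double bond. Electronic energies in the gas phase, barriers from the reactant at its lowest located minimum; both levels on geometries from B3LYP-D3(BJ)/def2-SVP. From B3LYP-D3(BJ)/def2-SVP to ωB97M-V/def2-TZVP this step's barrier goes from 25.4 kcal/mol to 28.9 kcal/mol: by +3.5 kcal/mol. The 171 steps of its class computed alike show +1.8 kcal/mol in the median for that change, eight of ten between +1.0 kcal/mol and +3.1 kcal/mol: this step lies over the upper end of that span. A next step of this class computed alike: its barrier at B3LYP-D3(BJ)/def2-SVP plus the class's median, give or take 1.3 kcal/mol, is what to expect at ωB97M-V/def2-TZVP: it held in eight of ten or more of these steps. For this step the sum is 27.2 kcal/mol and the barrier at ωB97M-V/def2-TZVP 28.9 kcal/mol: 1.7 kcal/mol apart, outside the allowance.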